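`Cl[C:1]1=[CH:7][CH:9]=[CH:8]C1.C=C[CH:4]=[O:2]`

The bonds change in a ring of six atoms at the saddle point: C1, C7, C9 and C8 of `Cl[C:1]1=[CH:7][CH:9]=[CH:8]C1`, and C4 and O2 of `C=C[CH:4]=[O:2]`. C1 bears the chlorine. C4 is the aldehyde carbon and carries the vinyl group, which takes no part in the step.

What has to happen for `C=C[C@@H:4]1[C@:1]2(Cl)C[C@@H:8]([CH:9]=[CH:7]2)[O:2]1` to result? C1-C4 forms and C8-O2 forms. C1-C7 drops to a single bond, and C9-C8 drops to a single bond. C7-C9 rises to a double bond. C4-O2 drops to a single bond. The product holds an oxygen bridge from C4 to C8, and the untouched methylene group joins C1 and C8 on the other side. The saddle point that was located is the exo one.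

At which level were the structures found? The saddle point and the minima on both sides were optimised at B3LYP-D3(BJ)/def2-SVP in the gas phase. Every other level named below is a single point on those structures.

How are the energies counted? Throughout, barriers are counted from the separated molecules; unless something else is named they are given in electronic energy, in the gas phase, at B3LYP-D3(BJ)/def2-SVP.

How high is the climb at the level of the optimisation itself? For this step the calculation gives a barrier of 18.7 kcal/mol in electronic energy above the separated molecules at B3LYP-D3(BJ)/def2-SVP in the gas phase. What is left once the ring has closed? The same level yields a reaction energy in electronic energy between the separate, relaxed molecules of the two sides at B3LYP-D3(BJ)/def2-SVP in the gas phase that comes to -6.8 kcal/mol.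

What does the same basis set give when the level is B3LYP/def2-SVP? The single points lead to a barrier of 27.0 kcal/mol in electronic energy above the separated molecules at B3LYP/def2-SVP//B3LYP-D3(BJ)/def2-SVP in the gas phase. Set against the level of the optimisation, in electronic energy in the gas phase, the change from B3LYP-D3(BJ)/def2-SVP to B3LYP/def2-SVP//B3LYP-D3(BJ)/def2-SVP raises the barrier, counted from the separated molecules, by 8.3 kcal/mol. For the two sides of the equation, the computed result is a reaction energy in electronic energy between the separate, relaxed molecules of the two sides at B3LYP/def2-SVP//B3LYP-D3(BJ)/def2-SVP in the gas phase that comes to 1.1 kcal/mol.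

What does the other basis set give, at B3LYP-D3(BJ)/6-31G(d)? Here the saddle point stands at a barrier of 18.4 kcal/mol in electronic energy above the separated molecules at B3LYP-D3(BJ)/6-31G(d)//B3LYP-D3(BJ)/def2-SVP in the gas phase. The energy of the product side comes out as a reaction energy in electronic energy between the separate, relaxed molecules of the two sides at B3LYP-D3(BJ)/6-31G(d)//B3LYP-D3(BJ)/def2-SVP in the gas phase that comes to -7.2 kcal/mol. As for the distance to the level of the optimisation, in electronic energy in the gas phase, the change from B3LYP-D3(BJ)/def2-SVP to B3LYP-D3(BJ)/6-31G(d)//B3LYP-D3(BJ)/def2-SVP moves the barrier, counted from the separated molecules, by 0.3 kcal/mol, which counts as about the same.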